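The reaction as drawn is `CN(C)C(=O)[N-:7]/[N+:9](C)=[N:5]/C.Br[C:2]#[CH:6]>>CN(C)C(=O)[N:7]1[N:9](C)[N:5](C)[C:2](Br)=[CH:6]1`. On the left-hand partner, N7 carries a formal negative charge and the carbonyl of a dimethylamide group. The central N9 carries a formal positive charge and a methyl group, and the terminal N5 carries a methyl group. On the alkyne, C2 bears the bromine and C6 a hydrogen. Two bonds form, N5-C2 and N7-C6, and the product holds a five-membered ring of three nitrogens and two carbons, with a double bond between C2 and C6. As drawn, from left to right, this step is a 1,3-dipolar cycloaddition of an azimine to an alkyne.

The forecaster reasoned that the carbonyl on N7 would make the dipole less reactive by spreading the negative charge. The forecaster judged that bromine would activate the alkyne only weakly. Bending the linear alkyne should cost energy as well. It reasoned that pairing N5 with the bromine-bearing C2 should keep the barrier from rising. The forecaster expected the two new carbon-nitrogen bonds to make the reaction strongly exothermic. It reasoned that two weak nitrogen-nitrogen single bonds in the ring would temper that. It mistakenly took the conjugation between N7 and the carbonyl, which is only weakened in the product's urea group, to be lost, and reasoned that this loss should temper the exothermicity as well.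

What follows is electronic energy at ωB97M-V/def2-TZVP on geometries from B3LYP-D3(BJ)/def2-SVP in the gas phase wherever nothing else is named, with each barrier counted from the separated molecules. For this saddle point the calculation gives a 13.8 kcal/mol barrier in electronic energy above the separated molecules at ωB97M-V/def2-TZVP//B3LYP-D3(BJ)/def2-SVP in the gas phase. The blind forecast of 18.0 kcal/mol for the barrier in electronic energy above the separated molecules at ωB97M-V/def2-TZVP//B3LYP-D3(BJ)/def2-SVP in the gas phase was 4.2 kcal/mol too high.

The complex that the partners form is a second starting point, and from it the computed path shows an 18.1 kcal/mol barrier in electronic energy above the complex of the two partners at ωB97M-V/def2-TZVP//B3LYP-D3(BJ)/def2-SVP in the gas phase. The two starting points also lie apart at the level that supplied the geometries. Counted from the complex of the two partners the barrier in electronic energy at B3LYP-D3(BJ)/def2-SVP in the gas phase is 6.3 kcal/mol higher than counted from the separated molecules. One caution: in a basis of this size each partner borrows the other's basis functions once the two are close, which lowers the complex and the transition state by a few kcal/mol against the separated molecules (basis-set superposition).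

The structures now stay fixed while the method and basis set vary. Keeping the structures of the saddle point and of the minima on both sides as B3LYP-D3(BJ)/def2-SVP gave them, the barrier in electronic energy above the separated molecules in the gas phase is 8.2 kcal/mol at B3LYP-D3(BJ)/def2-SVP, 9.7 kcal/mol at M06-2X/6-31G(d), 14.5 kcal/mol at M06-2X/def2-TZVP and 13.8 kcal/mol at ωB97M-V/def2-TZVP. Taking the first of the M06-2X entries, in electronic energy in the gas phase, the change from B3LYP-D3(BJ)/def2-SVP to M06-2X/6-31G(d)//B3LYP-D3(BJ)/def2-SVP raises the barrier, counted from the separated molecules, by 1.5 kcal/mol. For the second, in electronic energy in the gas phase, the change from B3LYP-D3(BJ)/def2-SVP to M06-2X/def2-TZVP//B3LYP-D3(BJ)/def2-SVP raises the barrier, counted from the separated molecules, by 6.3 kcal/mol.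

The step leads to the ring. The path has a -50.0 kcal/mol reaction energy in electronic energy between the minima at the two ends of the path at ωB97M-V/def2-TZVP//B3LYP-D3(BJ)/def2-SVP in the gas phase. The geometry's own method has a -48.4 kcal/mol reaction energy in electronic energy between the minima at the two ends of the path at B3LYP-D3(BJ)/def2-SVP in the gas phase. The two sides show a -63.5 kcal/mol reaction energy in electronic energy between the separate, relaxed molecules of the two sides at ωB97M-V/def2-TZVP//B3LYP-D3(BJ)/def2-SVP in the gas phase. The blind forecast of -36.0 kcal/mol for the reaction energy in electronic energy between the separate, relaxed molecules of the two sides at ωB97M-V/def2-TZVP//B3LYP-D3(BJ)/def2-SVP in the gas phase was 27.5 kcal/mol too high.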